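The forecaster saw two drawn structures, the list of bonds that change, and the name of the method. It saw no geometry of the saddle point and no energy. The starting molecule is `C/[C:5](O)=[C:8](\C)[CH:3](C)[CH:9]=O` and the product is `C[C:5](O)([CH:9]=O)/[C:8](C)=[CH:3]\C`.

What do the drawings say by themselves? The formyl carbon C9 sits on C3 in the starting molecule and on C5 in the product. C3-C9 breaks and C5-C9 forms. C5-C8 drops to a single bond, and C3-C8 rises to a double bond. The hydroxyl group stays on C5 throughout. C3, C8, C5 and C9 are the reacting atoms, and they make up a ring of four atoms at the saddle point.

Where along the path would the saddle point lie? The forecaster reasoned that moving the hydroxyl-bearing carbon from an enol position to a saturated one should cost or give little energy. It reasoned that a step so close to balance should have a transition state that is central.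

How long would the two partial bonds be? The forecaster pictured the formyl carbon bridging the two ends of the three-carbon unit. It expected both partial bonds to be stretched, with the breaking one guessed a touch shorter than the forming one.

How high would the barrier be? The forecaster thought that the tight four-atom arrangement should make the step costly. It reasoned that donation from the oxygen on C5 would temper the cost, and that an acyl carbon should migrate rather willingly.

Now the calculation, beginning with geometry. In the starting minimum the optimised structure has C3-C9 measuring 1.52 Å at the reactant end of the path. At the saddle point this bond appears as C3-C9 measuring 2.00 Å at the transition state. On that distance, the forecast of 2.15 Å for C3-C9 came out 0.15 Å too long, which counts as a hit.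

The other bond to the formyl carbon comes next. The saddle point shows C5-C9 measuring 1.97 Å, and the path ends with C5-C9 measuring 1.54 Å at the product end of the path. The blind forecast of 2.20 Å for C5-C9 at the transition state came out 0.23 Å too long.

How far have the two bonds come in terms of bonding? A convention is needed here: charges are IAO charges and bond orders are Wiberg bond orders in the IAO basis, at B3LYP-D3(BJ)/def2-SVP. The computed structure carries a bond order of 0.40 for C5-C9 at the transition state and a bond order of 0.44 for C3-C9. In the average, the two forming and breaking bonds have made 50% of their change in bond order on average. As for the place of the saddle point, the blind forecast that the transition state would be central holds: this is a central transition state.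

What remains is the height. For everything that concerns energy, energies are given in electronic energy at ωB97M-V/def2-TZVP//B3LYP-D3(BJ)/def2-SVP in the gas phase, unless something else is named, and a barrier is counted from the minimum at the reactant end of the path. The climb to the four-atom ring comes out as a barrier in electronic energy above the minimum at the reactant end of the path at ωB97M-V/def2-TZVP//B3LYP-D3(BJ)/def2-SVP in the gas phase that comes to 53.1 kcal/mol. Set against this value, the blind forecast of 38.0 kcal/mol for the barrier in electronic energy above the minimum at the reactant end of the path at ωB97M-V/def2-TZVP//B3LYP-D3(BJ)/def2-SVP in the gas phase came out 15.1 kcal/mol too low.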